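`C[C:7](=C[N:4]=[O:6])[CH3:1]`

Look at C1-N4 and C1-C7 in the step `C[C:7](=C[N:4]=[O:6])[CH3:1]>>C/[C-:7]=C\[N+:4](=[O:6])[CH3:1]`: which of the two has to be made, and which has to be broken? The bonds that change in this step: a carbon-nitrogen bond forms and a carbon-carbon bond breaks; the members of its class, steps that start from one molecule, drawn from two public data sets and recomputed here, share this pattern. For the class it counts which bonds change and which of them share an atom, nothing else in the molecule; no member has more than 10 non-hydrogen atoms.

What do you have in front of you at the start? The reactant is an open chain: a carbon-carbon double bond with a nitroso group on one end. C7 is the alkene carbon away from the nitrogen, and it carries two methyl groups, of which C1 is the labelled one. The other alkene carbon carries one hydrogen and N4. N4 is doubly bonded to O6, and O6 is a terminal oxygen attached to N4 alone. You will find no formal charge anywhere in this structure.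

Where does C1 have to travel? It goes from C7 to N4, and you can count exactly one carbon between those two atoms, the alkene carbon that bears the hydrogen. Now count the neighbours of N4: the reactant gives you two, the alkene carbon and O6, and the product gives you three. What is new in the product? C1 is a methyl group on N4, N4 bears a formal plus charge, and C7 bears one methyl group and a formal minus charge.

Geometries from B3LYP-D3(BJ)/def2-SVP; on them electronic energies in the gas phase, barriers from the minimum at the reactant end of the path. This step's barrier reads 89.3 kcal/mol at B3LYP-D3(BJ)/def2-SVP and 93.9 kcal/mol at ωB97M-V/def2-TZVP, a move by +4.6 kcal/mol. Eight of ten of the 297 steps of its class computed alike show a move between -5.2 kcal/mol and +5.7 kcal/mol, with a median of -1.9 kcal/mol: this step lies inside that span. The class moves by -1.9 kcal/mol in the median, by less than its allowance; on a single step the median may help or not; what carries over to a next step computed alike is the barrier at B3LYP-D3(BJ)/def2-SVP plus the class's median, with an allowance of 7.6 kcal/mol, as an estimate of the barrier at ωB97M-V/def2-TZVP: of the steps counted, eight of ten or more bear that out. Left as it stands, this step's 89.3 kcal/mol at B3LYP-D3(BJ)/def2-SVP lies 4.6 kcal/mol from its barrier at ωB97M-V/def2-TZVP; once the median is added the distance is 6.5 kcal/mol (the sum: 87.4 kcal/mol): within the allowance; here the barrier at B3LYP-D3(BJ)/def2-SVP taken as it is lies nearer than the sum. This step is itself among the 297 steps counted.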